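`CO[B:1](OC)[C@H:3]1[CH:7]=[CH:8][CH:5]=[C:4]1c1ccncc1>>CO[B:1](OC)[C@@:4]1(c2ccncc2)[CH:3]=[CH:7][CH:8]=[CH:5]1`

`CO[B:1](OC)[C@@H:3]1[CH:7]=[CH:8][CH:5]=[C:4]1OC>>CO[B:1](OC)[C@:4]1(OC)[CH:3]=[CH:7][CH:8]=[CH:5]1`

As drawn, from left to right, either reaction is a [1,5]-sigmatropic shift of a boryl group around a cyclopentadiene ring.

The one change between the two structures stands on C4: the 4-pyridyl member carries a 4-pyridyl group there, a six-membered nitrogen ring joined through the carbon opposite its nitrogen, and the methoxy member carries a methoxy group, joined through its oxygen. Each reactant is a cyclopentadiene, a ring of five carbons, here read in the order C3, C7, C8, C5, C4. C3 is the saturated ring carbon; it holds one hydrogen and a dimethoxyboryl group, whose boron is B1. C8-C7 and C4-C5 are the double bonds of the ring as drawn. C4, the ring neighbour of C3, has no hydrogen. In the shift, B1-C4 forms and B1-C3 breaks. Around the ring, C3-C7 rises to a double bond, as does C5-C8; C4-C5 drops to a single bond, as does C8-C7. The changed group sits directly on an atom that gains a bond, and that atom is next to the atom that loses one. C3 keeps its hydrogen. Each product is a cyclopentadiene whose saturated ring carbon is C4, which holds the dimethoxyboryl group and the group of its member on the one atom.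

The zero of both barriers is the reactant at its lowest located minimum; two barriers that lie 1.0 kcal/mol or less apart count as too close to call; every barrier below is an electronic energy at B3LYP-D3(BJ)/def2-SVP; one set of geometries, from the gas phase, serves both media. The 4-pyridyl member's barrier stands at 21.9 kcal/mol and the methoxy member's at 25.1 kcal/mol in the gas phase; the gap is 3.2 kcal/mol, and the lower barrier is the 4-pyridyl member's. In a conductor-like polarizable continuum model of acetonitrile, the 4-pyridyl member has a barrier of 21.1 kcal/mol and the methoxy member one of 24.4 kcal/mol: the two lie 3.3 kcal/mol apart, and the 4-pyridyl member has the lower barrier. Set against the gas phase, the conductor-like model of acetonitrile moves the 4-pyridyl member's barrier by -0.8 kcal/mol and the methoxy member's by -0.7 kcal/mol; taken as the methoxy member's barrier less the 4-pyridyl member's, the gap is +3.2 kcal/mol in the gas phase and +3.3 kcal/mol in the conductor-like model of acetonitrile, a move of 0.1 kcal/mol. Over 71 counted pairs, made of 53 reactions of this class, the same change of medium moves a barrier by 0.1 kcal/mol in the median and a pair's gap by 0.2 kcal/mol, sizes without sign; eight of ten gaps move by 0.9 kcal/mol or less; 45 of the pairs have a gap that is called in the gas phase: in the conductor-like model of acetonitrile the order is kept in 30 of these, turned round in none and too close to call in 15; the count holds this pair too. Should a further pair of this class come up, what the gap is in the gas phase serves as the estimate in the conductor-like model of acetonitrile, and 0.9 kcal/mol is what eight of ten keep within; against a gap's 0.2 kcal/mol, a barrier's own median move is 0.1 kcal/mol: no more; none of these numbers says how accurate the continuum model is. Here the gap moves by 0.1 kcal/mol and so lies within the 0.9 kcal/mol that eight of ten keep; and the order stands: the lower barrier is the 4-pyridyl member's in the gas phase and in the conductor-like model of acetonitrile.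

How often such an estimate holds was counted on some computed cases of the class; for further cases it may hold less often.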